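`CS/[CH:6]=[CH:3]/[CH:1]=[CH2:7].CCOC(=O)C[CH:8]=[O:4]`

Let us start with what stands on the board. A methylthio group sits on C6, one end of the four-carbon chain C6, C3, C1, C7, and C7 is a methylene end. On the other molecule, the aldehyde carbon C8 carries a methylene that leads on to the ethyl ester group, and O4 is the aldehyde oxygen. We write the step out in full: `CS/[CH:6]=[CH:3]/[CH:1]=[CH2:7].CCOC(=O)C[CH:8]=[O:4]>>CCOC(=O)C[C@@H:8]1[C@H:6](SC)[CH:3]=[CH:1][CH2:7][O:4]1`.

The step drawn here, read from left to right, is a hetero-Diels-Alder reaction of a diene with a heterodienophile.

Two new bonds form, C6-C8 and C7-O4, and a six-membered ring closes through C6, C3, C1, C7, O4 and C8. Along the chain, C6-C3 and C1-C7 drop to single bonds, and C3-C1 rises to a double bond. C8-O4 drops to a single bond.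

Before we touch a number, we ask what the structures alone would suggest. The forecaster reasoned that the sulfur lone pair should raise the electron density of the diene. It expected the ester-bearing methylene to make the carbonyl a better acceptor than a plain alkyl aldehyde. The forecaster concluded that this pairing should let the reaction proceed without a catalyst. The forecaster reasoned that two pi bonds would give way to two sigma bonds. It expected a strong carbonyl pi bond and lost conjugation in the diene and at sulfur to leave the reaction downhill by less than the all-carbon case.

Now we can fix our terms. Unless the sentence names something else, read every energy as electronic energy at ωB97M-V/def2-TZVP on geometries from B3LYP-D3(BJ)/def2-SVP in the gas phase and every barrier as measured from the separated molecules.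

The endo transition state, a ring of six reacting atoms, has a barrier of 23.3 kcal/mol at ωB97M-V/def2-TZVP//B3LYP-D3(BJ)/def2-SVP in the gas phase, in electronic energy, above the separated molecules. As for the height of the climb, the blind forecast of 22.0 kcal/mol for the barrier in electronic energy above the separated molecules at ωB97M-V/def2-TZVP//B3LYP-D3(BJ)/def2-SVP in the gas phase turned out 1.3 kcal/mol too low, which counts as a hit.

Next we turn to the method.

Level after level on the same structures (the saddle point and the minima on both sides, from B3LYP-D3(BJ)/def2-SVP), the barrier in electronic energy above the separated molecules in the gas phase reads 16.3 kcal/mol at B3LYP-D3(BJ)/def2-SVP, 22.1 kcal/mol at B3LYP-D3(BJ)/def2-TZVP, 21.3 kcal/mol at M06-2X/6-311+G(d,p) and 23.3 kcal/mol at ωB97M-V/def2-TZVP.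

We now set two of these against the entry that heads the list. With B3LYP-D3(BJ)/def2-SVP as the reference, B3LYP-D3(BJ)/def2-TZVP//B3LYP-D3(BJ)/def2-SVP gives a barrier, counted from the separated molecules, that is 5.8 kcal/mol higher, in electronic energy in the gas phase. Likewise, with B3LYP-D3(BJ)/def2-SVP as the reference, M06-2X/6-311+G(d,p)//B3LYP-D3(BJ)/def2-SVP gives a barrier, counted from the separated molecules, that is 5.0 kcal/mol higher, in electronic energy in the gas phase.

Now we follow the step to where it leads. The path ends with a reaction energy of -22.0 kcal/mol at ωB97M-V/def2-TZVP//B3LYP-D3(BJ)/def2-SVP in the gas phase, in electronic energy, between the minima at the two ends of the path. The geometry's own level gives a reaction energy of -17.9 kcal/mol at B3LYP-D3(BJ)/def2-SVP in the gas phase, in electronic energy, between the minima at the two ends of the path. We also write down a reaction energy of -29.4 kcal/mol at ωB97M-V/def2-TZVP//B3LYP-D3(BJ)/def2-SVP in the gas phase, in electronic energy, between the separate, relaxed molecules of the two sides.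

The blind forecast of -21.0 kcal/mol for the reaction energy in electronic energy between the separate, relaxed molecules of the two sides at ωB97M-V/def2-TZVP//B3LYP-D3(BJ)/def2-SVP in the gas phase turned out 8.4 kcal/mol too high.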